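`COc1ccc([C:5]#[C:4][C@H:7](C)[O:2][S:8]C)cc1`

Five atoms make up the ring in which the bonds change at the saddle point: C5, C4, C7, O2 and S8. The step as drawn is `COc1ccc([C:5]#[C:4][C@H:7](C)[O:2][S:8]C)cc1>>COc1ccc([C:5](=[C:4]=[CH:7]C)[S@@:8](C)=[O:2])cc1`.

As drawn, from left to right, this step is a [2,3]-sigmatropic rearrangement of a propargylic sulfenate to an allenyl sulfoxide.

What has to change between the two structures? On the left, S8 carries a methyl group and is bonded to O2. O2 is bonded to C7, which bears a methyl group and a hydrogen. C7 is joined to C4, and C4 is triple-bonded to C5, which carries the methoxyphenyl ring. On the right, C5-S8 forms and C7-O2 breaks. C4-C7 rises to a double bond, and O2-S8 rises to a double bond. C5-C4, a triple bond on the left, stands as a double bond on the right. The drawing marks C7 as a stereocentre on the left and S8 as one on the right.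

On which structures do the energies of this change rest? The saddle point and the minima on both sides were optimised at B3LYP-D3(BJ)/def2-SVP. The other levels, B3LYP/def2-SVP, M06-2X/def2-TZVP and PBE0-D3(BJ)/def2-TZVP, are single points on those structures.

What does each of these levels do to the barrier? Unless something else is named, barriers are counted from the minimum at the reactant end of the path and given in electronic energy, in the gas phase, at B3LYP-D3(BJ)/def2-SVP. The first single point carries the same basis set as the geometry's own level, and in electronic energy in the gas phase, the change from B3LYP-D3(BJ)/def2-SVP to B3LYP/def2-SVP//B3LYP-D3(BJ)/def2-SVP raises the barrier, counted from the minimum at the reactant end of the path, by 3.9 kcal/mol. Two levels remain, and each differs from the geometry's own in both functional and basis set. For the first of them, in electronic energy in the gas phase, the change from B3LYP-D3(BJ)/def2-SVP to M06-2X/def2-TZVP//B3LYP-D3(BJ)/def2-SVP raises the barrier, counted from the minimum at the reactant end of the path, by 4.4 kcal/mol. For the second, in electronic energy in the gas phase, the change from B3LYP-D3(BJ)/def2-SVP to PBE0-D3(BJ)/def2-TZVP//B3LYP-D3(BJ)/def2-SVP lowers the barrier, counted from the minimum at the reactant end of the path, by 3.6 kcal/mol.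

What height does the saddle point have at each level, then? The geometry's own level comes first, and there the calculation finds a barrier of 20.7 kcal/mol at B3LYP-D3(BJ)/def2-SVP in the gas phase, in electronic energy, above the minimum at the reactant end of the path. The next single point gives the step a barrier of 24.6 kcal/mol at B3LYP/def2-SVP//B3LYP-D3(BJ)/def2-SVP in the gas phase, in electronic energy, above the minimum at the reactant end of the path. The one behind it gives the step a barrier of 25.1 kcal/mol at M06-2X/def2-TZVP//B3LYP-D3(BJ)/def2-SVP in the gas phase, in electronic energy, above the minimum at the reactant end of the path. The final single point leaves the step with a barrier of 17.1 kcal/mol at PBE0-D3(BJ)/def2-TZVP//B3LYP-D3(BJ)/def2-SVP in the gas phase, in electronic energy, above the minimum at the reactant end of the path.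

How do the two ends of the path stand to each other, and does the sign of that gap stay the same from level to level? The order of levels stays as before. The step starts this row with a reaction energy of 8.4 kcal/mol at B3LYP-D3(BJ)/def2-SVP in the gas phase, in electronic energy, between the minima at the two ends of the path. Next comes a reaction energy of 11.6 kcal/mol at B3LYP/def2-SVP//B3LYP-D3(BJ)/def2-SVP in the gas phase, in electronic energy, between the minima at the two ends of the path. The third entry is a reaction energy of 2.9 kcal/mol at M06-2X/def2-TZVP//B3LYP-D3(BJ)/def2-SVP in the gas phase, in electronic energy, between the minima at the two ends of the path. The row ends with a reaction energy of -4.8 kcal/mol at PBE0-D3(BJ)/def2-TZVP//B3LYP-D3(BJ)/def2-SVP in the gas phase, in electronic energy, between the minima at the two ends of the path. By experiment this kind of rearrangement runs downhill, even where a calculation makes it uphill: in solution, propargylic sulfenates as a rule turn wholly into the allenyl sulfoxides.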